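`[N-:1]=[N+:2]=[O:9].CC(C)O[CH:4]=[CH2:3]`

An isopropoxy group sits on C4 of the alkene in `[N-:1]=[N+:2]=[O:9].CC(C)O[CH:4]=[CH2:3]>>CC(C)O[C@@H:4]1[N:1]=[N:2][O:9][CH2:3]1`, and C3, the other end of its double bond, is a methylene end. As drawn, from left to right, this step is a 1,3-dipolar cycloaddition of nitrous oxide to an alkene.

What does the other molecule bring? In `[N-:1]=[N+:2]=[O:9]` the chain runs N1, N2, O9, with a formal negative charge on N1 and a formal positive charge on N2. N1 and O9 are the end atoms, and each meets one carbon of `C=COC(C)C`.

Which bonds change? O9-C3 forms and N1-C4 forms in the same step. C3-C4 drops to a single bond, and O9-N2 drops to a single bond.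

What is new in `CC(C)O[C@H:4]1[CH2:3][O:9][N:2]=[N:1]1`? A five-membered ring closes through the two new bonds. C4 now bears the isopropoxy group, one hydrogen and N1, and C3 bears O9 and two hydrogens.

Both barriers are electronic energies in the gas phase, counted from the separated molecules, on geometries from B3LYP-D3(BJ)/def2-SVP. This step's barrier reads 26.6 kcal/mol at B3LYP-D3(BJ)/def2-SVP and 28.9 kcal/mol at B3LYP-D3(BJ)/def2-TZVP, a move by +2.3 kcal/mol. The median move among 284 steps of its class computed alike is +3.4 kcal/mol; the middle eight tenths reach from +3.0 kcal/mol to +4.0 kcal/mol: this step lies under the lower end of that span. The class's median added to the barrier at B3LYP-D3(BJ)/def2-SVP estimates the barrier at B3LYP-D3(BJ)/def2-TZVP for a next step computed alike, 0.6 kcal/mol being the allowance: eight of ten or more of the steps counted came within the allowance. With no median added, this step's two barriers, 26.6 kcal/mol and 28.9 kcal/mol, are 2.3 kcal/mol apart; after the median is added the sum, 30.0 kcal/mol, stands 1.1 kcal/mol away, outside the allowance. This step belongs to the 284 steps counted.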